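In `N=[C:1]=[CH2:3].C=C(C)[C:7](=C)[NH2:9]>>[H]/N=[C:1](/[CH2:3][C:7](=C)C(=C)C)[NH2:9]`, the bonds to be made are C3-C7 and C1-N9, and the bond to be broken is C7-N9. A carbon-carbon bond forms, a carbon-nitrogen bond forms, a carbon-nitrogen bond breaks and a carbon-carbon double bond becomes a single bond: this step and the other members of its class, steps that start from two molecules, taken from a public data set and computed anew, share this pattern of bonds. In the steps of one class the same bonds change and the same ones share an atom; the members have at most 10 non-hydrogen atoms. The ketenimine `[CH2:3]=[C:1]=N` has C1 as the middle carbon of a cumulated chain, doubly bonded to the methylene carbon C3 on one side and to a nitrogen with one hydrogen on the other. The partner, `C=C(C)[C:7](=C)[NH2:9]`, is a substituted butadiene: C7 is an inner diene carbon with a terminal methylene, and the inner carbon next to it bears a methyl group and the other terminal methylene. N9 is the amino nitrogen on C7 and carries two hydrogens. C7 exchanges this nitrogen for C3, C1 receives N9, and C3-C1 drops to a single bond. At the saddle point C1, C3, C7 and N9 form a ring of four atoms. New in `[H]/N=[C:1](\[NH2:9])[CH2:3][C:7](=C)C(=C)C` is an amidine carbon: C1 bears N9 as an amino group, the imine nitrogen and C3, while C3 is a methylene link between C1 and C7, and C7 bears no nitrogen. Geometries from B3LYP-D3(BJ)/def2-SVP; on them electronic energies in the gas phase, barriers from the separated molecules. -1.5 kcal/mol: by so much this step's barrier moves from M06-2X/def2-TZVP, 60.5 kcal/mol, to ωB97M-V/def2-TZVP, 59.0 kcal/mol. Over 217 steps of the class, computed alike, that change has a median of -0.9 kcal/mol; its middle eight tenths run from -2.0 kcal/mol to +0.2 kcal/mol: this step lies inside that span. The class's median move, -0.9 kcal/mol, is smaller than the allowance, so it is the allowance that counts; what carries over to a next step computed alike is the barrier at M06-2X/def2-TZVP plus the class's median, with an allowance of 1.1 kcal/mol, as an estimate of the barrier at ωB97M-V/def2-TZVP: the sum lay that near in eight of ten or more of the steps counted. This step's own barriers, 60.5 kcal/mol at M06-2X/def2-TZVP and 59.0 kcal/mol at ωB97M-V/def2-TZVP, differ by 1.5 kcal/mol; the sum with the median, 59.6 kcal/mol, is 0.6 kcal/mol off, within the allowance. This step is itself among the 217 steps counted.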